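Let me begin with what the forecaster had. It could see the structures, the bonds that change, the level and the medium. It could see no number of the calculation. I start from the same drawing:

`[Br:1][CH2:9]CCC[N:7](Cc1ccc(Cn2c3c(cc(Cl)c(c3)Cl)nc2C2CCNCC2)cc1)CCN>>[CH2:9]1CCC[N+:7]1(Cc1ccc(Cn2c(nc3cc(Cl)c(cc32)Cl)C2CCNCC2)cc1)CCN.[Br-:1]`

The drawing shows a displacement of bromide by an amine of the same chain, which closes a ring.

I read the drawing. In the reactant, N7 is a tertiary amine nitrogen. It carries a substituted benzyl group, an aminoethyl arm and a four-carbon chain. That chain ends in C9, and C9 bears Br1. N7-C9 forms. C9-Br1 breaks. The product holds a five-membered ring around a positively charged nitrogen, and bromide stands apart as an anion. One neutral molecule gives two charged species.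

Now the forecaster's reasoning. It reasoned that charge separation would be the main cost in the gas phase. It thought that the attraction of the nascent ammonium centre would steady the developing bromide. It reasoned that the tether should lower the barrier, and that the five-membered closure should help too. It judged C9 to be an unencumbered primary carbon and bromide a good leaving group. It assumed that N7 would be a reasonably strong nucleophile. It guessed a figure for the barrier from these points.

On to its geometry. The forecaster expected C9-Br1 to be strongly stretched at the transition state. It reasoned that the ring tether would hold the nitrogen close, so the forming N7-C9 bond should be substantially formed. It guessed a length for each of the two bonds.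

I have the reasoning. Now the calculation.

Energies and coordinates stem from the neural network potential OrbMol v2.

Barriers count from the path's first minimum, in gas-phase electronic energy.

How high is the climb? The calculation shows a barrier of 25.1 kcal/mol. The blind forecast of 24.0 kcal/mol for the barrier lay 1.1 kcal/mol too low. The path began from one initial conformer.

Next comes a 5.5 kcal/mol reaction energy, from one end of the path to the other, where the products stay together as an ion pair.

I turn to the bonds. Bond orders are Wiberg values, computed with GFN2-xTB. How far have the two bonds changed? I note an N7-C9 bond order of 0.35 in the transition structure and a C9-Br1 bond order of 0.53.

Now the new bond. I set two numbers side by side: N7-C9 measuring 1.53 Å at the path's end and N7-C9 measuring 2.01 Å at the saddle. The guess of 2.05 Å for N7-C9 proved 0.04 Å too long.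

Last, the bond that breaks. The optimised structures have C9-Br1 measuring 1.95 Å in the path's first minimum and C9-Br1 measuring 2.51 Å at the saddle point. The forecast of 2.60 Å for C9-Br1 came out 0.09 Å too long. The potential was fitted to ωB97M-V in def2-TZVPD. The reaction energy is uphill only because nothing solvates the ions in the gas phase: in a polar solvent such a ring closure runs downhill, to the ammonium salt.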